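The reactant `C=[C:9]([CH:4]=O)/[CH:8]=[CH:5]\O` carries three groups on C9: a terminal methylene group, the formyl carbon C4, and the vinyl carbon C8. C8 is doubly bonded to C5, and C5 bears a hydroxyl group. In the product `C=[C:9]=[CH:8][C@H:5](O)[CH:4]=O` the formyl carbon sits on C5, next to that hydroxyl group, and C9 stands in the middle of a cumulated pair of double bonds. Written with labels, the step is `C=[C:9]([CH:4]=O)/[CH:8]=[CH:5]\O>>C=[C:9]=[CH:8][C@H:5](O)[CH:4]=O`. C4-C5 forms and C9-C4 breaks. C9-C8 rises to a double bond, and C5-C8 drops to a single bond. The reacting atoms C4, C9, C8 and C5 make up a ring of four atoms at the transition state.

From the structures alone, a forecaster reasoned along polar lines. The forecaster mistook C5 for the nucleophilic end, since it carries the hydroxyl group (which in fact makes C8 the nucleophilic carbon of the enol), and it thought of C4 as an electrophilic carbon. It reasoned that the making of the new bond would therefore run ahead of the release of the old one. The forecaster pictured a single saddle point, and it expected a distinct second phase behind it in which the old bond lets go. The saddle point itself should, in the forecaster's view, lie midway. The forecaster argued that the four-membered arrangement would have to be assembled before either partial bond would be advanced. As to height, the forecaster judged a shift through four centres to be costly, but on the same view of C5 it expected a push from the enol end toward the carbonyl group to take a good deal off the barrier.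

Two conventions are needed to follow the computed path. On energies, barriers are counted from the minimum at the reactant end of the path; unless something else is named they are given in electronic energy, in the gas phase, at B3LYP-D3(BJ)/def2-SVP. On bonding, bond orders are Wiberg bond orders in the IAO basis.

The thing to look at on the reactant side is the distance between the migrating carbon and its destination, set beside the bond that still ties it to C9. In the calculation, 25% into the stretch of the path in which the bonds change, the electronic energy at B3LYP-D3(BJ)/def2-SVP in the gas phase stands at 24.5 kcal/mol above the minimum at the reactant end of the path; C4-C5 is 2.64 Å long (bond order 0.04), C9-C4 is 1.49 Å long (0.97).

What to look at next is the same pair of contacts beyond the top of the profile. There, 76% into that stretch the energy stands at 85.4 kcal/mol; C4-C5 is 1.81 Å long (bond order 0.66), C9-C4 is 1.95 Å long (0.38).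

How high is the top itself? The path passes over a barrier of 88.2 kcal/mol in electronic energy above the minimum at the reactant end of the path at B3LYP-D3(BJ)/def2-SVP in the gas phase. A single-point energy on the same geometries yields a barrier of 83.7 kcal/mol in electronic energy above the minimum at the reactant end of the path at ωB97M-V/def2-TZVP//B3LYP-D3(BJ)/def2-SVP in the gas phase. Regarding the height, the blind forecast of 32.0 kcal/mol for the barrier in electronic energy above the minimum at the reactant end of the path at B3LYP-D3(BJ)/def2-SVP in the gas phase came out 56.2 kcal/mol too low.

Where along the bond changes does the saddle point fall? The transition state comes at 71% of the stretch of the path in which the bonds change. The blind forecast that the transition state would be central holds: judged by how far the bond changes have come, the transition state is central.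

There remains the question of how the two bonds to C4 are timed. Concerning the sequence, the forecast that C4-C5 would change before C9-C4 along the path does not hold: along the path C4-C5 and C9-C4 change together. On the form of the path as a whole, the forecast that the path would run in two stages does not hold: the path runs in one stage.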